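The reactant `C[CH:6]1[CH2:5][NH:8][C:1](=C=O)[CH2:9]1` is a ring of five atoms: C1, N8, C5, C6 and C9. C1 is the ring carbon that carries the ketene unit outside the ring, and it is bonded to the nitrogen N8 on one side and to the methylene C9 on the other. N8 bears a hydrogen and is joined to the methylene C5. C6 bears the methyl group and sits between C5 and C9.

Which bonds must go? The products are propene, `[CH2:9]=[CH:6]C`, and a fragment drawn with separated formal charges, `[CH2:5]=[NH+:8][C:1]#C[O-]`. To reach them, C6-C5 breaks and C9-C1 breaks. C6-C9 rises to a double bond in the propene, and C5-N8 rises to a double bond in the charged fragment, where the ketene's C=C bond at C1 also rises to a triple bond and its C=O bond drops to a single bond. The whole change is written `C[CH:6]1[CH2:9][C:1](=C=O)[NH:8][CH2:5]1>>C[CH:6]=[CH2:9].[O-]C#[C:1][NH+:8]=[CH2:5]`. The reacting atoms make up a ring of five atoms at the transition state.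

What would one expect from the drawing alone? The forecaster reasoned that the negative charge growing on C1 could flow into the ketene unit as C9-C1 stretches. It thought that C6-C5 has less electronic help of this kind, so that bond should trail. The forecaster pictured a pericyclic splitting of the ring, and it expected one continuous passage with no pause at an intermediate. The forecaster judged the product pair to lie high above the closed ring, so the transition state should come late. The forecaster argued that cleaving two carbon-carbon bonds while separating charge should be costly, and it thought that the oxygen end would trim the cost somewhat.

Two conventions come before the path is walked. For the bonds, by bond order is meant the Wiberg bond order in the IAO basis. For the heights, energies are given in electronic energy at B3LYP-D3(BJ)/def2-SVP in the gas phase, unless something else is named, and a barrier is counted from the minimum at the reactant end of the path.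

How do the two breaking bonds stand in the middle of the stretch? The calculation finds that at 49% of the stretch of the path in which the bonds change the electronic energy at B3LYP-D3(BJ)/def2-SVP in the gas phase is 53.5 kcal/mol above the minimum at the reactant end of the path, with C6-C5 at 1.87 Å (bond order 0.72), C9-C1 at 2.42 Å (0.35).

Where is the top of the path? According to the calculation, the transition state comes at 69% of the stretch of the path in which the bonds change. On the position: the blind forecast that the transition state would be late holds: judged by how far the bond changes have come, the transition state is late.

The place to look at next lies just beyond the top, again at the two breaking bonds. There at 74% of the stretch of the path in which the bonds change the electronic energy at B3LYP-D3(BJ)/def2-SVP in the gas phase is 59.8 kcal/mol above the minimum at the reactant end of the path, with C6-C5 at 2.29 Å (bond order 0.27), C9-C1 at 2.67 Å (0.13).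

In what sequence do the two bonds go? From the calculation, C9-C1 reaches half of its change at 34% of the stretch of the path in which the bonds change, and C6-C5 reaches half of its change at 61% of that stretch. On the sequence: the blind forecast that C9-C1 would change before C6-C5 along the path holds: along the path C9-C1 changes before C6-C5.

Does the path pause anywhere? On the shape of the path: the forecast that the path would run in one stage holds: along the path the bonds change in one stage.

How high is the climb? The calculation gives a barrier of 60.0 kcal/mol in electronic energy above the minimum at the reactant end of the path at B3LYP-D3(BJ)/def2-SVP in the gas phase. On the same geometries it gives a barrier of 71.4 kcal/mol in electronic energy above the minimum at the reactant end of the path at ωB97M-V/def2-TZVP//B3LYP-D3(BJ)/def2-SVP in the gas phase. On the height: the blind forecast of 46.0 kcal/mol for the barrier in electronic energy above the minimum at the reactant end of the path at B3LYP-D3(BJ)/def2-SVP in the gas phase lies 14.0 kcal/mol under the calculated value.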